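At the reactant end of the path, methanol, `CO`, and the imine `CC(C)=Nc1ccc(C#N)cc1` stand with all their drawn bonds intact. The reaction as drawn is `[CH3:8][OH:5].C[C:2](C)=[N:6]c1ccc(C#N)cc1>>[CH2:8]=[O:5].C[CH:2](C)[NH:6]c1ccc(C#N)cc1`. As drawn, from left to right, this step is an uncatalysed transfer of two hydrogens from an alcohol to an imine.

In the alcohol, C8 carries three hydrogens, H8 among them, and is joined by a single bond to O5, which carries H5. In the imine, C2 carries two methyl groups and is joined by a double bond to N6; N6 carries a benzene ring, and the ring carries a cyano group in the para position. Neither molecule bears a formal charge. The labels on the two sides of the arrow name the atoms involved. H8 leaves carbon C8 and ends on carbon C2. H5 leaves oxygen O5 and ends on nitrogen N6. Two bonds form, H8-C2 and H5-N6, and two break, H8-C8 and O5-H5. C8-O5 rises to a double bond. C2-N6 drops to a single bond. The products as drawn are formaldehyde, `[CH2:8]=[O:5]`, and the amine `C[CH:2](C)[NH:6]c1ccc(C#N)cc1`, in which C2 bears the former H8 and N6 bears the former H5. The two methyl groups, the ring and the cyano group are spectators in the drawing: no bond to them is among those that change. What the structures leave open is how the energy runs along the path.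

The level is B3LYP-D3(BJ)/def2-SVP in the gas phase and the energies are given in electronic energy, unless something else is named; a barrier is counted from the complex of the two partners. By bond order is meant the Wiberg bond order in the IAO basis. The atoms to look at are H8 and H5: 2% into the stretch of the path in which the bonds change, the electronic energy at B3LYP-D3(BJ)/def2-SVP in the gas phase stands at 9.9 kcal/mol above the complex of the two partners; H8-C2 is 2.00 Å long (bond order 0.03), H5-N6 is 1.63 Å long (0.15), H8-C8 is 1.10 Å long (0.92), O5-H5 is 0.99 Å long (0.73).

Where does the transition state lie? The transition state comes at 46% of the stretch of the path in which the bonds change. Judged by how far the bond changes have come, the transition state is central. Along the path the bonds change in one stage. How high is the barrier at that point? The calculation gives a 31.6 kcal/mol barrier in electronic energy above the complex of the two partners at B3LYP-D3(BJ)/def2-SVP in the gas phase. Beside it stands a 38.5 kcal/mol barrier in electronic energy above the complex of the two partners at ωB97M-V/def2-TZVP//B3LYP-D3(BJ)/def2-SVP in the gas phase.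

How do H8 and H5 stand toward C2 and N6 on the far side of the transition state? 77% into the stretch of the path in which the bonds change, the electronic energy at B3LYP-D3(BJ)/def2-SVP in the gas phase stands at 19.0 kcal/mol above the complex of the two partners; H8-C2 is 1.13 Å long (bond order 0.79), H5-N6 is 1.02 Å long (0.83), H8-C8 is 1.69 Å long (0.13), O5-H5 is 1.74 Å long (0.07). The point at 77% of that stretch is not the path's end: its energy stands 19.6 kcal/mol above the minimum at the product end of the path. For the whole step the calculation finds a -0.6 kcal/mol reaction energy in electronic energy between the minima at the two ends of the path at B3LYP-D3(BJ)/def2-SVP in the gas phase.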